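Student: How high does the barrier of this ring contraction come out, and how does the number move when the functional and the basis set change?

Tutor: Let us read the structures before any number. The reactant `N[C:6]1=[CH:4][C:2](=[O:8])[CH2:9]N1` is a ring of five atoms. C6 carries an amino group outside the ring and is joined to the ring nitrogen; it is double-bonded to C4. C4 is joined to the carbonyl carbon C2, which bears O8. On the other side of C2 sits the methylene carbon C9, and C9 is joined to the ring nitrogen, which closes the ring.

The product `N[C:6]1([CH:4]=[C:2]=[O:8])N[CH2:9]1` is a ring of three atoms, made of C6, the nitrogen and C9. Here C6 still holds its amino group, and it now bears a side chain of C4, C2 and O8 with two double bonds in a row.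

What has to happen between the two drawings? C9-C2 breaks, so the methylene group leaves the carbonyl carbon. C9-C6 forms, and that closes the small ring. C6-C4 drops to a single bond, while C2-C4 rises to a double bond. At the saddle point the reacting atoms form a ring of four atoms.

Two questions are then open. How high is the climb to that saddle point? And by how much does the answer move when other levels are applied?

A convention comes in ahead of the energies: what follows is electronic energy at B3LYP-D3(BJ)/def2-SVP in the gas phase wherever nothing else is named, with each barrier counted from the minimum at the reactant end of the path. The calculation gives a barrier of 79.6 kcal/mol in electronic energy above the minimum at the reactant end of the path at B3LYP-D3(BJ)/def2-SVP in the gas phase. For the energy of the product side it gives a reaction energy of 53.7 kcal/mol in electronic energy between the minima at the two ends of the path at B3LYP-D3(BJ)/def2-SVP in the gas phase.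

Now the second functional, with its own basis set. The calculation gives a barrier of 79.0 kcal/mol in electronic energy above the minimum at the reactant end of the path at M06-2X/def2-TZVP//B3LYP-D3(BJ)/def2-SVP in the gas phase. As for the shift, going from B3LYP-D3(BJ)/def2-SVP to M06-2X/def2-TZVP//B3LYP-D3(BJ)/def2-SVP, in electronic energy in the gas phase, moves the barrier, counted from the minimum at the reactant end of the path, by 0.6 kcal/mol, which counts as about the same. Between the end points it finds a reaction energy of 46.7 kcal/mol in electronic energy between the minima at the two ends of the path at M06-2X/def2-TZVP//B3LYP-D3(BJ)/def2-SVP in the gas phase.

Then the third functional. The calculation gives a barrier of 79.5 kcal/mol in electronic energy above the minimum at the reactant end of the path at ωB97M-V/def2-TZVP//B3LYP-D3(BJ)/def2-SVP in the gas phase, and for the end points a reaction energy of 48.7 kcal/mol in electronic energy between the minima at the two ends of the path at ωB97M-V/def2-TZVP//B3LYP-D3(BJ)/def2-SVP in the gas phase. As for the shift here, going from B3LYP-D3(BJ)/def2-SVP to ωB97M-V/def2-TZVP//B3LYP-D3(BJ)/def2-SVP, in electronic energy in the gas phase, moves the barrier, counted from the minimum at the reactant end of the path, by 0.1 kcal/mol, which counts as about the same.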